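`CC(C)(C)c1ccc[c:9]([O:2][C:8](C)=[S:6])c1>>CC(C)(C)c1ccc[c:9]([S:6][C:8](C)=[O:2])c1`

`CCOc1ccc[c:9]([O:2][C:8](C)=[S:6])c1>>CCOc1ccc[c:9]([S:6][C:8](C)=[O:2])c1`

Each of the two reactions drawn here, read from left to right, is a 1,3 shift of an aryl group from oxygen to sulfur in O-aryl thiono compounds.

Notes to self, starting with what the tert-butyl member and the ethoxy member share: the reacting unit is identical. In each reactant, C8 carries a methyl group, a double bond to S6 and a single bond to O2, and O2 is joined to C9 of a benzene ring. The bond changes are also common to both: C9-S6 forms and C9-O2 breaks. O2-C8 rises to a double bond, and C8-S6 drops to a single bond. The chain O2, C8, S6 stays connected throughout, and the methyl group on C8 stays as drawn.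

Now the one group that is changed, on the ring. The tert-butyl member has a tert-butyl group, attached through its central carbon. The ethoxy member has an ethoxy group, attached through its oxygen. In both, the group sits meta to C9, with one ring carbon between C9 and the carbon bearing it. It is therefore neither on an atom that gains or loses a bond nor on a ring atom next to one.

Each product is a thioester: C8 holds the methyl group, O2 as carbonyl oxygen, and S6, which links it to the ring at C9.

Each structure is the one optimised at B3LYP-D3(BJ)/def2-SVP, whatever the level of its energy; both members' barriers are counted from the reactant at its lowest located minimum; all barriers here are electronic energies in the gas phase; no lower barrier is named where the two lie within 1.0 kcal/mol.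

At B3LYP/def2-SVP the barrier is 42.6 kcal/mol for the tert-butyl member and 44.2 kcal/mol for the ethoxy member; between the two lies a gap of 1.6 kcal/mol, the tert-butyl member being the lower.

At B3LYP-D3(BJ)/def2-SVP one finds a barrier of 42.2 kcal/mol for the tert-butyl member and of 43.0 kcal/mol for the ethoxy member: the two lie 0.8 kcal/mol apart, too close to call.

The change from B3LYP/def2-SVP to B3LYP-D3(BJ)/def2-SVP moves the tert-butyl member's barrier by -0.4 kcal/mol and the ethoxy member's by -1.2 kcal/mol; the ethoxy member's barrier less the tert-butyl member's makes a gap of +1.6 kcal/mol before the change and of +0.8 kcal/mol after, a move of 0.8 kcal/mol.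

With 160 pairs of 145 reactions of this class counted, the same change of level moves a barrier by 0.3 kcal/mol in the median and a pair's gap by 0.1 kcal/mol, sizes without sign; eight of ten gaps move by 0.5 kcal/mol or less; of the 48 pairs whose gap is called at B3LYP/def2-SVP, the order at B3LYP-D3(BJ)/def2-SVP is the same in 39, the reverse in none and too close to call in 9; the class's count takes in this pair too.

If a further pair of this class is in question, the gap at B3LYP-D3(BJ)/def2-SVP is usually found within 0.5 kcal/mol of the gap at B3LYP/def2-SVP; a single barrier is another matter: its median move, 0.3 kcal/mol, is at least twice the gap's, 0.1 kcal/mol; none of these numbers says how accurate either level is.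

For this pair the gap's move is 0.8 kcal/mol: beyond the 0.5 kcal/mol that covers eight cases of ten; the tert-butyl member has the lower barrier at B3LYP/def2-SVP; at B3LYP-D3(BJ)/def2-SVP the two are too close to call.

How often such an estimate holds was counted on some computed cases of the class; for further cases it may hold less often.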